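Made and broken in `C[C:1]1=[CH:7][CH2:3][CH:2]=[C:10](c2ccc(Br)cc2)[CH2:11]1>>C[c:1]1[cH:7][cH:3][cH:2][c:10](-c2ccc(Br)cc2)[cH:11]1.[H][H]`: H3-H11 forms, H3-C3 breaks and C11-H11 breaks. That's one new bond and two lost ones, and all three involve hydrogen.

Now the reactant, atom by atom. Walking round its ring of six carbons gives C1, C7, C3, C2, C10, C11 and back to C1. C1 carries the methyl group and C10 carries the bromophenyl group. C7-C1 and C10-C2 are the two double bonds as drawn. C3 and C11 are the two methylene carbons, and they stand opposite each other in the ring, three bonds apart whichever way round I count. H3 sits on C3 and H11 sits on C11, so the new H3-H11 bond joins hydrogens from opposite ends of the ring.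

What happens to the ring carbons once those two hydrogens are gone? C3 and C11 each keep one hydrogen and their two ring neighbours. C3-C7, C3-C2, C1-C11 and C11-C10 are single as drawn in the reactant, and each gains double-bond character. C7-C1 and C10-C2 start as double bonds and end as ring bonds of the product, so their order comes down. Note for later: that makes six ring bonds and six order changes, so every bond of the ring takes part.

The products as drawn are the methyl-substituted, bromophenyl-substituted biaryl and a hydrogen molecule made of H3 and H11.

How high is the saddle point of this step?

Energies are electronic, at B3LYP-D3(BJ)/def2-SVP; the barrier is counted from the minimum at the reactant end of the path; each number in a solvent rests on single points at the gas-phase geometries and is set against the gas phase; 0.5 kcal/mol or less counts as about the same.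

The calculation finds a barrier of 46.5 kcal/mol in the gas phase for this step.

C3 and C11 are the two carbons that give up hydrogen here.

In the conductor-like model acetonitrile lowers the barrier by 0.3 kcal/mol and toluene lowers it by 0.2 kcal/mol: both count as about the same as in the gas phase.

C1 and C10 carry the methyl group and the bromophenyl group through the step.

In SMD acetonitrile lowers the barrier by 0.1 kcal/mol and toluene raises it by 0.1 kcal/mol: both count as about the same as in the gas phase.

C7 and C2 keep their own hydrogens through the step.

Which of the two continuum models is used, the conductor-like one or SMD, moves the barrier by no more than 0.5 kcal/mol for either solvent.

The ring of six carbons stays closed from reactant to product.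

By charge is meant the IAO charge.

The named atoms are the six ring carbons C1, C2, C3, C7, C10 and C11 and the hydrogens H3 and H11; at them H3-H11 forms, H3-C3 and C11-H11 break, C3-C7, C3-C2, C1-C11 and C11-C10 gain double-bond character, and the order of C7-C1 and C10-C2 comes down.

Signs aside, the named atoms bear 0.36 e less charge at the transition state than at the reactant end of the path.

In every 100 steps computed alike whose named atoms bear over 0.10 e less charge, signs aside, at the transition state, acetonitrile in the conductor-like model lowers the barrier in 31, raises it in 34 and leaves it about the same in 35: this step belongs to the 35 with about the same barrier; in SMD acetonitrile leaves this step's barrier about the same.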